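What could the forecaster see, and what not? It saw the two drawn structures, the reactant `[H]/N=C(\C[CH:5](C)[CH3:6])[CH:2]=[O:4]` and the product `[H]/N=C(\C[C:5](C)=[CH2:6])[CH2:2][OH:4]`, and the bonds that change between them. It saw no length, no bond order and no energy from any calculation.

What do the structures themselves say? In the reactant, C5 carries H5 and the methyl carbon C6 carries H6, while C2 and O4 make up the formyl group. In the product, the former H5 sits on C2 and the former H6 sits on O4. C2-H5 forms and O4-H6 forms; C5-H5 breaks and C6-H6 breaks. C5-C6 rises to a double bond, and C2-O4 drops to a single bond. The reacting atoms C2, O4, H6, C6, C5 and H5 close a ring of six.

How high did the forecaster put the barrier? The forecaster reasoned that both hydrogens leave plain alkyl carbons with no catalyst to help. It thought that the imine next to C2 and the tertiary position of C5 would ease the handing over of H5 somewhat. The forecaster judged that the product should lie above the reactant, since hydrogenating an alkene was thought to release more energy than hydrogenating a carbonyl group. The forecaster concluded that the barrier should be very high, like those it pictured for thermal hydrogen shifts in saturated molecules.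

What did it expect of the geometry? The forecaster argued that a product above the reactant would push the saddle point toward the product side. It therefore expected C2-H5 to be fairly short and C6-H6 to be clearly stretched. Its committed guess for the position of the transition state was central.

The energies are electronic energies at B3LYP-D3/TZVP in the gas phase, each side as the set optimised it: the energies and the saddle point come from the RGD1 data set, which assigned the saddle point to this reaction with a trained classifier and reports no path followed from it at a DFT level. Ours are the bond orders (Wiberg, IAO basis) and the IAO charges, at B3LYP-D3(BJ)/def2-SVP on the set's geometries.

What does the saddle point look like? The calculation gives lengths of 1.23 Å for C2-H5 and 1.39 Å for O4-H6 and 1.59 Å for C5-H5 and 1.26 Å for C6-H6 at the transition state. On the two bonds to carbon that break: the bond order of C6-H6 at the transition state, 0.58, is larger than that of C5-H5, 0.28. On the two bonds that form: the bond order of C2-H5 at the transition state, 0.63, is larger than that of O4-H6, 0.33. For the four bonds as a group, the four forming and breaking bonds have made 54% of their change in bond order on average at the transition state.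

What are the energies? The calculation gives a barrier of 63.0 kcal/mol above the reactant. Between the two sides it gives a reaction energy that comes to 8.2 kcal/mol. For the way back it gives a 54.8 kcal/mol reverse barrier above the product.

What became of each item? On the barrier: the blind forecast of 63.0 kcal/mol for the barrier is exactly the calculated value and counts as a hit. On the position of the saddle point: the blind forecast that the transition state would be central holds: the saddle point is central. On the forming bond to C2: the blind forecast of 1.38 Å for C2-H5 at the transition state is 0.15 Å longer than the calculated value and counts as a hit. On the breaking bond at C6: the forecast of 1.42 Å for C6-H6 is 0.16 Å longer than the calculated value.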